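Let us start with what is drawn on the board, `[H]/N=[C:3]([CH:2]=O)/[C:8](N)=[CH:4]/C`. C3 is an imine carbon, doubly bonded to a nitrogen that carries one hydrogen. On C3 hangs the formyl group, whose carbonyl carbon is C2. Next to C3 sits C8, which bears the amino group, and C8 is doubly bonded to C4, the alkene carbon with a methyl group and a hydrogen. Now the product, `C[CH:4]([CH:2]=O)[C:8](N)=[C:3]=N`. The formyl group has moved. C2-C4 forms and C3-C2 breaks. C8-C4 drops to a single bond, and C3-C8 rises to a double bond, which leaves C3 with two cumulated double bonds, one to C8 and one to nitrogen. C4 ends saturated, with methyl, formyl and hydrogen on it. The reacting atoms C2, C3, C8 and C4 make a ring of four atoms at the transition state.

What would one say from the structures alone? A forecaster who saw no numbers pictured a single transition state with C2 bridging the two termini, so the path should run as one continuous event. The forecaster reasoned that the migrating carbon has to keep partial bonding to both ends in a small cyclic arrangement, and that this should make the shift costly. It thought the amino group on C8 would ease the loosening of the bond to C3 by donating toward developing positive charge, and it expected only slight help from the nitrogen on C3. The forecaster judged the bond to the imine carbon to be the weaker one, so C3-C2 should stretch before C2-C4 is made. The forecaster thought the product would be less stable than the conjugated reactant, and it expected a central transition state.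

Now we walk the path. Two conventions before anything else: the level is B3LYP-D3(BJ)/def2-SVP in the gas phase and the energies are given in electronic energy, unless something else is named; a barrier is counted from the minimum at the reactant end of the path. Also, the bond orders are of Wiberg's kind, in the IAO basis.

We look at the formyl carbon and its two partners, C3 and C4. Near the reactant end, at 25% of the stretch of the path in which the bonds change the electronic energy at B3LYP-D3(BJ)/def2-SVP in the gas phase is 29.5 kcal/mol above the minimum at the reactant end of the path, with C2-C4 at 2.42 Å (bond order 0.10), C3-C2 at 1.52 Å (0.93).

Next we watch the same two distances further on, where C2 sits between its old and its new neighbour. There, at 66% of that stretch the energy is 59.6 kcal/mol, with C2-C4 at 1.72 Å (bond order 0.71), C3-C2 at 1.70 Å (0.68). As to location, the transition state comes at 66% of the stretch of the path in which the bonds change.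

How is the work shared between the two bonds at that point? In the calculation, at the transition state, C2-C4 is further along than C3-C2. Their midpoints can be placed as well: C2-C4 is half changed at 57% of the stretch of the path in which the bonds change, and C3-C2 is half changed at 73% of that stretch. On the sequence: the blind forecast that C3-C2 would change before C2-C4 along the path does not hold: along the path C3-C2 lags behind C2-C4.

The forecast that the transition state would be central holds: judged by how far the bond changes have come, the transition state is central. Regarding the course of the path as a whole, the forecast that the path would run in one stage holds: the path runs in one stage.

That leaves the height. The climb comes out as a 59.6 kcal/mol barrier in electronic energy above the minimum at the reactant end of the path at B3LYP-D3(BJ)/def2-SVP in the gas phase. Single points on the same geometries give a 59.8 kcal/mol barrier in electronic energy above the minimum at the reactant end of the path at ωB97M-V/def2-TZVP//B3LYP-D3(BJ)/def2-SVP in the gas phase. For the barrier itself, the blind forecast of 45.0 kcal/mol for the barrier in electronic energy above the minimum at the reactant end of the path at B3LYP-D3(BJ)/def2-SVP in the gas phase came out 14.6 kcal/mol too low.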